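The bonds that have to be made and broken are named by the atom labels of the reaction as drawn: `O=[N+]([O-])c1ccc(-[n:1]2[n:8][n:7][c:5](-c3ccccc3)[n:4]2)cc1>>O=[N+]([O-])c1ccc([N-:1][N+:4]#[C:5]c2ccccc2)cc1.[N:8]#[N:7]`. As drawn, from left to right, this step is a loss of dinitrogen from a 2,5-disubstituted tetrazole to a nitrile imine. The reactant holds a five-membered ring of four nitrogen atoms, N1, N8, N7 and N4, and one carbon atom, C5. Around the ring the atoms run N1, N8, N7, C5, N4, and N4 is bonded back to N1. N1 carries a para-nitrophenyl group, with the nitro group para to N1 on that benzene ring. C5 carries an unsubstituted phenyl group. N8, N7 and N4 carry no substituent. The two substituted ring atoms, N1 and C5, are separated on one side by N4 alone and on the other by the pair N8 and N7. Two ring bonds have to break: C5-N7 and N1-N8. These two bonds are what tie the pair N8 and N7 to the rest of the ring. No bond is drawn between atoms that were unbonded in the reactant, and no hydrogen atom changes its place. The step turns one molecule into two. N8 and N7 leave as dinitrogen, joined by a triple bond. The other product is an open chain in which N1 bears the para-nitrophenyl group and a formal negative charge, N4 bears a formal positive charge, and a triple bond joins N4 to C5, which keeps its phenyl group. The nitro group and both benzene rings are drawn alike on the two sides of the reaction. Geometries from B3LYP-D3(BJ)/def2-SVP; on them electronic energies in the gas phase, barriers from the reactant at its lowest located minimum. From B3LYP-D3(BJ)/def2-SVP to B3LYP-D3(BJ)/def2-TZVP this step's barrier goes from 35.7 kcal/mol to 32.1 kcal/mol: by -3.6 kcal/mol. In its class, 125 steps computed alike, the same change comes to -3.5 kcal/mol in the median and to between -3.8 kcal/mol and -3.2 kcal/mol in eight of ten: this step lies inside that span. What to allow for on a next step of this class computed alike: 0.3 kcal/mol around the barrier at B3LYP-D3(BJ)/def2-SVP with the class's median added, as in eight of ten or more of these steps. For this step too the sum came within the allowance: 32.2 kcal/mol, 0.1 kcal/mol from its barrier at B3LYP-D3(BJ)/def2-TZVP.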